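`O=[C:6]1[C:8](O)=[CH:1][NH:3]1`

What does a hydroxy group on C8 do to the ring opening of a four-membered unsaturated lactam? The two members differ in this one position and in nothing else. The hydroxy member starts from `O=[C:6]1[C:8](O)=[CH:1][NH:3]1`, the hydrogen member from `O=[C:6]1[CH:8]=[CH:1][NH:3]1`. In each, the ring consists of C6, C8, C1 and N3, and C6 carries the carbonyl oxygen. The drawn change is the same: N3-C6 breaks, and the ring opens to a chain with an imine at one end and a ketene at the other, `[H]/[N:3]=[CH:1]/[C:8](O)=[C:6]=O` and `[H]/[N:3]=[CH:1]/[CH:8]=[C:6]=O`. C8 holds on to both of its ring neighbours, but it is bonded directly to C6, one of the two atoms that give up a bond. The varied group thus sits on an atom next to the breaking bond and within the ring of four reacting atoms at the transition state. Three questions are open. How high is each barrier? How far has the breaking bond come at each saddle point? Where does each opening end in energy? For the energies, barriers are counted from the minimum at the reactant end of the path; unless something else is named they are given in electronic energy, in the gas phase, at ωB97M-V/def2-TZVP//B3LYP-D3(BJ)/def2-SVP. In the calculation, from the hydrogen member to the hydroxy member the barrier in electronic energy above the minimum at the reactant end of the path at ωB97M-V/def2-TZVP//B3LYP-D3(BJ)/def2-SVP in the gas phase goes up by 6.7 kcal/mol, from 9.9 kcal/mol to 16.6 kcal/mol. The bond to ask about next is the only one that is cut. For this purpose, bond orders are Wiberg bond orders in the IAO basis, at B3LYP-D3(BJ)/def2-SVP. Set side by side, the share of its change in bond order that N3-C6 has made at the transition state of the hydrogen member, 47%, is smaller than that at the transition state of the hydroxy member, 56%. As for the place of the saddle point along the path, the transition state is central in both members. The remaining question concerns the two open-chain products relative to their rings. Here the computed result is that the reaction energy in electronic energy between the minima at the two ends of the path at ωB97M-V/def2-TZVP//B3LYP-D3(BJ)/def2-SVP in the gas phase for the hydrogen member, -10.6 kcal/mol, is lower than that for the hydroxy member, 0.9 kcal/mol. What do the two barriers come to where the geometries themselves were optimised? The hydroxy member has a 13.3 kcal/mol barrier in electronic energy above the minimum at the reactant end of the path at B3LYP-D3(BJ)/def2-SVP in the gas phase for the hydroxy member. The hydrogen member shows a 7.2 kcal/mol barrier in electronic energy above the minimum at the reactant end of the path at B3LYP-D3(BJ)/def2-SVP in the gas phase for the hydrogen member.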